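What is the barrier of this step in each of two kinds of calculation, where does the step stand among its class, and what do I allow for on a next step?

Let us begin with the drawing: `C#[C:1][CH2:6][C:5](=O)[O:2]C>>O=[C:5]=[CH2:6].C#[C:1][O:2]C`. C1 is the inner carbon of a terminal alkyne, and it sits on the methylene carbon C6. Beside C6 stands C5, the carbonyl carbon of a methyl ester, and O2 is the ester oxygen, bonded to C5 on one side and to the methyl group on the other.

The bonds that change in this step: a carbon-oxygen bond forms, a carbon-carbon bond breaks, a carbon-oxygen bond breaks and a carbon-carbon single bond becomes a double bond; the members of its class, steps that start from one molecule, drawn from two public data sets and recomputed here, share this pattern. For the class it counts which bonds change and which of them share an atom, nothing else in the molecule; no member has more than 10 non-hydrogen atoms.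

By the labels, O2-C1 forms between the ester oxygen and the alkyne carbon, C6-C1 breaks, C5-O2 breaks, and C6-C5 rises to a double bond. The reacting atoms C1, C6, C5 and O2 form a ring of four atoms at the saddle point. One molecule gives two. The new bond puts O2, with its methyl group, on the alkyne carbon C1 in the alkynyl ether `C#COC`, and C5 and C6 make up the ketene `[CH2:6]=[C:5]=O`, where C5 carries a double bond to each of its two neighbours.

Counted from the minimum at the reactant end of the path: electronic energies, gas phase, geometries from B3LYP-D3(BJ)/def2-SVP throughout. This step's barrier is 87.4 kcal/mol at B3LYP-D3(BJ)/def2-SVP and 90.2 kcal/mol at ωB97M-V/def2-TZVP: it moves by +2.8 kcal/mol. The class's own record, 343 steps computed alike: a median move of +3.6 kcal/mol, eight of ten from +0.9 kcal/mol to +6.6 kcal/mol: this step lies inside that span. What carries over to a next step computed alike is the barrier at B3LYP-D3(BJ)/def2-SVP plus the class's median, with an allowance of 3.0 kcal/mol, as an estimate of the barrier at ωB97M-V/def2-TZVP: eight of ten or more of the counted steps lay inside. With nothing added this step's barrier at B3LYP-D3(BJ)/def2-SVP lies 2.8 kcal/mol from the one at ωB97M-V/def2-TZVP; the class's median brings it to 91.0 kcal/mol, which is 0.8 kcal/mol off: within the allowance. This step is one of the 343 steps counted.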